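The forecaster reasoned from a single drawing: `C#CCSc1nc2n[c:5]([Cl:1])nc(SCC#C)c2n1C.c1(F)cc[c:6](cc1)[O-:3]>>Fc1cc[c:6](cc1)[O:3][c:5]1nc(c2c(n1)nc(SCC#C)n2C)SCC#C.[Cl-:1]`. The forecaster judged C5 electrophilic because both ring nitrogens next to it could carry the incoming negative charge. It reasoned that the sulfur substituents and the methylated five-membered ring would donate density into the system, and it concluded that C5 would be less activated than the same carbon in a simpler chlorinated ring.

The step is an attack of an anionic nucleophile at a halogen-bearing aromatic carbon.

Which bonds are at stake? In the substrate C5 bears Cl1. In the product O3 is bonded to both C5 and C6, and chloride is a separate anion. C5-O3 forms and C5-Cl1 breaks.

What should the attacker bring? The forecaster expected the para fluorine to weaken the donor strength of the phenoxide slightly. The oxygen anion should be delocalized and fairly soft, and it should be no fierce nucleophile.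

How would the two bonds look at the transition state? The forecaster pictured the new carbon-oxygen bond as well formed but clearly stretched. It expected the bond from C5 to chlorine to be lengthened from its normal value.

What would the barrier contain? The forecaster reasoned that it would include the loss of the electrostatic attraction between the associated partners, and it reasoned that disrupting the ring's electron system would add a cost. Charge spread into the purine was thought to offset part of that cost. The forecaster argued that the free energy correction would add little because the partners would be associated from the beginning. The forecaster concluded with one figure for the barrier.

How high is the barrier in the calculation? For the energies, the measure is gas-phase free energy (Grimme's treatment of low modes, at 298 K and 1 atm), from the partners' complex. Behind both energies and geometries stands OrbMol v2, a neural network potential. The computation finds a barrier that comes to 19.6 kcal/mol. The blind guess of 13.0 kcal/mol for the barrier lies 6.6 kcal/mol under the calculated value. The step as a whole carries a reaction energy that comes to -22.3 kcal/mol between the path's two minima, the products lying together as one complex. The barrier is counted from a single conformer and arrangement of the partners, and a lower one is not ruled out.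

Now the bonds. GFN2-xTB supplied charges and Wiberg bond orders. How far have they changed? The bonds around C5 and O3 carry C5-O3 with a bond order of 0.51 at the saddle point, C5-Cl1 with a bond order of 0.90 and C6-O3 with a bond order of 1.17.

What lengths go with these bond orders? The optimised structures have C5-O3 at 1.37 Å in the path's last minimum, beside a C5-O3 distance of 1.76 Å at the saddle point. The guess of 1.88 Å for C5-O3 is 0.12 Å longer than the calculated value. For the bond to chlorine they have C5-Cl1 of length 1.75 Å at the start of the path, beside C5-Cl1 of length 1.79 Å at the saddle. The forecast of 2.08 Å for C5-Cl1 is 0.29 Å longer than the calculated value. The potential approximates ωB97M-V with def2-TZVPD. To agree with DFT on like steps, the energy of the saddle point was lowered by three tenths of a kcal/mol.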